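What is drawn comes first, and nothing else is taken on trust: `[H]/N=[C:3]([C:4](N)=O)/[CH:5]=[N:2]/C>>C[N:2]([C:4](N)=O)[CH:5]=[C:3]=N`. On the left, C3 carries a doubly bonded nitrogen with one hydrogen on it, and it is joined to two carbons: C4, the carbonyl carbon of the primary amide group, and C5, which has one hydrogen and a double bond to N2. N2 bears a methyl group. On the right, that same N2 holds the methyl group, C5 and the carbonyl carbon C4, whose amino group and oxygen are still in place. C3 now sits between C5 and the nitrogen with its hydrogen, doubly bonded to both.

What has to change? C4-N2 forms and C4-C3 breaks. C3-C5 rises to a double bond and C5-N2 drops to a single bond. At the saddle point the reacting atoms form a ring of four atoms: C3, C4, N2 and C5. That saddle point and the minima on both sides were optimised at B3LYP-D3(BJ)/def2-SVP, and every other level here is a single point on those geometries. Two questions stay open: how high is the barrier, and how far does that number differ from one level to the next?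

Every number needs its terms: energies are given in electronic energy at B3LYP-D3(BJ)/def2-SVP in the gas phase, unless something else is named, and a barrier is counted from the minimum at the reactant end of the path. Start with the level that shares the basis set of the geometry's own level: set against B3LYP-D3(BJ)/def2-SVP, B3LYP/def2-SVP//B3LYP-D3(BJ)/def2-SVP moves the barrier, counted from the minimum at the reactant end of the path, by 0.4 kcal/mol, which counts as about the same, both in electronic energy in the gas phase. Now to a different functional on a different basis set: set against B3LYP-D3(BJ)/def2-SVP, M06-2X/def2-TZVP//B3LYP-D3(BJ)/def2-SVP moves the barrier, counted from the minimum at the reactant end of the path, by 0.8 kcal/mol, which counts as about the same, both in electronic energy in the gas phase. Keep that basis set and change the functional once again: set against B3LYP-D3(BJ)/def2-SVP, ωB97M-V/def2-TZVP//B3LYP-D3(BJ)/def2-SVP moves the barrier, counted from the minimum at the reactant end of the path, by 0.8 kcal/mol, which counts as about the same, both in electronic energy in the gas phase.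

Shifts are differences, and the sceptic still wants the heights themselves. In the calculation, the barrier in electronic energy above the minimum at the reactant end of the path in the gas phase, always with the saddle point and the minima on both sides as optimised at B3LYP-D3(BJ)/def2-SVP, comes to 73.5 kcal/mol at B3LYP-D3(BJ)/def2-SVP, 73.9 kcal/mol at B3LYP/def2-SVP, 74.3 kcal/mol at M06-2X/def2-TZVP and 74.3 kcal/mol at ωB97M-V/def2-TZVP.

What separates the two ends of the path? The calculation arrives at a reaction energy in electronic energy between the minima at the two ends of the path at B3LYP-D3(BJ)/def2-SVP in the gas phase that comes to 14.8 kcal/mol. Beside it stands a reaction energy in electronic energy between the minima at the two ends of the path at B3LYP/def2-SVP//B3LYP-D3(BJ)/def2-SVP in the gas phase that comes to 15.0 kcal/mol. The change of functional and basis set brings a reaction energy in electronic energy between the minima at the two ends of the path at M06-2X/def2-TZVP//B3LYP-D3(BJ)/def2-SVP in the gas phase that comes to 11.2 kcal/mol, and the remaining level brings a reaction energy in electronic energy between the minima at the two ends of the path at ωB97M-V/def2-TZVP//B3LYP-D3(BJ)/def2-SVP in the gas phase that comes to 13.5 kcal/mol.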